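Bonds to make and break in `c1ccc(cc1)NC(=O)Nc1cccc([N+](=O)[O-])[c:4]1[O-:3].[CH3:9][Br:5]>>N(c1ccccc1)C(=O)Nc1cccc([c:4]1[O:3][CH3:9])[N+]([O-])=O.[Br-:5]`: O3-C9 forms and C9-Br5 breaks. As drawn, O3 carries the formal negative charge and sits on ring carbon C4, and C9 is the methyl carbon bonded to Br5; in the products O3 bears the methyl group and bromide stands alone. In kind, the step is a displacement of halide from an alkyl halide by an aryloxide. Reminder to self: one saddle point can go by several barrier numbers, all correct. How high is it? In which kind of energy? Counted from what?

Convention first: gas-phase electronic energy is meant, counted from the separated molecules, except where stated. Both energies and geometries stem from the neural network potential OrbMol v2. Bare electronic energy comes first, and this step shows an 8.8 kcal/mol barrier, in electronic energy, above the separate molecules. The path was followed from one starting conformer.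

Free energy is the next kind to note down, with its low modes treated after Grimme. In that treatment each vibration's share of disorder lies between that of a spring-like oscillator and that of a free rotor, closer to the rotor the softer the vibration, and the other thermal terms stay with the oscillator. In free energy (low modes after Grimme, 1 atm and 298 K), the barrier counted from the separate molecules stands 13.6 kcal/mol higher than in electronic energy. The step then shows a 22.4 kcal/mol barrier, in free energy, above the separated molecules.

Now the zero, which is a separate question. Two partners give two places to count from: the molecules apart, or the two partners bound to each other. Same saddle point, second zero: the step shows a 19.1 kcal/mol barrier, in electronic energy, above the partners' complex. The electronic barrier is 10.3 kcal/mol higher from the partners' complex than from the separated molecules. The free-energy counterpart is a 21.1 kcal/mol barrier, in free energy, above the partners' complex. The potential mimics ωB97M-V in def2-TZVPD.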